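`CCO[C:6]1=[C:8](OC)[C@H:4]2CC[C@@H:7]1[C:9]2=[O:3]>>CCO[C:6]1=[CH:7]CC[CH:4]=[C:8]1OC.[C-:9]#[O+:3]`

`CC[C:6]1=[C:8](OC)[C@H:4]2CC[C@@H:7]1[C:9]2=[O:3]>>CC[C:6]1=[CH:7]CC[CH:4]=[C:8]1OC.[C-:9]#[O+:3]`

As drawn, from left to right, either reaction is a cheletropic loss of carbon monoxide from a cyclic ketone to a diene.

The one change sits on C6: the ethoxy member carries an ethoxy group there, joined through its oxygen, and the ethyl member carries an ethyl group, joined through carbon. Each reactant is a bicyclic ketone: a six-membered carbon ring with one carbon-carbon double bond, its two opposite ring carbons spanned by a one-carbon carbonyl bridge. By label, C6 and C8 are the alkene carbons, C8 bears a methoxy group, C4 and C7 are the bridgeheads, and C9 with O3 is the carbonyl. Two methylene carbons link C4 to C7. In both reactions C4-C9 and C7-C9 break, and no bond forms between atoms that were apart. C4-C8 rises to a double bond, C6-C7 rises to a double bond, C9-O3 rises to a triple bond, and C8-C6 drops to a single bond. The changed group stands next to a reacting atom: C6 is bonded directly to C7, which loses its bond to C9. The products are carbon monoxide and a six-membered ring diene. C9 and O3 leave as the carbon monoxide, and the diene keeps the methoxy group on C8 and the ethoxy or ethyl group on C6.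

A barrier means, for both members, the height above the reactant at its lowest located minimum; no lower barrier is named where the two lie within 1.0 kcal/mol; no structure is optimised anew for either level: the geometries are those of B3LYP-D3(BJ)/def2-SVP; the numbers compared are electronic energies in the gas phase. The ethoxy member comes to a barrier of 35.2 kcal/mol at B3LYP-D3(BJ)/def2-SVP, the ethyl member to one of 33.4 kcal/mol; the gap is 1.8 kcal/mol, and the lower barrier is the ethyl member's. At B3LYP-D3(BJ)/def2-TZVP the barrier is 31.9 kcal/mol for the ethoxy member and 30.7 kcal/mol for the ethyl member: the two lie 1.2 kcal/mol apart, and the ethyl member has the lower barrier. Going from B3LYP-D3(BJ)/def2-SVP to B3LYP-D3(BJ)/def2-TZVP, the barrier of the ethoxy member moves by -3.3 kcal/mol, that of the ethyl member by -2.7 kcal/mol; the gap, the ethyl member's barrier less the ethoxy member's, goes from -1.8 kcal/mol to -1.2 kcal/mol: a move of 0.6 kcal/mol. Taking the counted pairs of the class together, 320 pairs of 264 reactions, the median size of a barrier's move is 3.4 kcal/mol, that of a gap's move 0.2 kcal/mol; 0.5 kcal/mol or less is the move of eight gaps in ten; where the gap is called at B3LYP-D3(BJ)/def2-SVP, in 131 pairs, the order holds at B3LYP-D3(BJ)/def2-TZVP in 107, turns in none and is too close to call in 24; this pair is among those counted. When a further pair of the class is taken up, the gap at B3LYP-D3(BJ)/def2-SVP carries over to B3LYP-D3(BJ)/def2-TZVP as it is, within 0.5 kcal/mol in eight cases of ten; a single barrier is another matter: its median move, 3.4 kcal/mol, is at least twice the gap's, 0.2 kcal/mol; these numbers are on the change of level alone, not on how true either level is. This pair's own move of the gap, 0.6 kcal/mol, lies beyond the 0.5 kcal/mol that covers eight cases of ten; the pair's order holds: the ethyl member has the lower barrier at B3LYP-D3(BJ)/def2-SVP and at B3LYP-D3(BJ)/def2-TZVP.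

How often such an estimate holds was counted on some computed cases of the class; for further cases it may hold less often.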